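The chloro member: `CCC(=O)[N-:3][N+:9](C)=[CH2:8].Cl[C:7]#[CH:2]>>CCC(=O)[N:3]1[N:9](C)[CH2:8][CH:2]=[C:7]1Cl`. The bromo member: `CCC(=O)[N-:3][N+:9](C)=[CH2:8].Br[C:7]#[CH:2]>>CCC(=O)[N:3]1[N:9](C)[CH2:8][CH:2]=[C:7]1Br`. One class holds both reactions shown: taken from left to right as drawn, either one is a 1,3-dipolar cycloaddition of an azomethine imine to an alkyne.

The single change between the two reactions is the halogen on the alkyne: chlorine in the chloro member, bromine in the bromo member. The left-hand side of each reaction holds two molecules. One is the azomethine imine, common to both members: N3 carries a propanoyl group and a formal negative charge, and N9 carries a methyl group, a formal positive charge and a double bond to the methylene carbon C8. The other is a terminal alkyne, in which C2 bears hydrogen, C7 bears the halogen, and C2-C7 is drawn as a triple bond. The right-hand side of each reaction holds one molecule with a five-membered ring. Its ring atoms run N3, N9, C8, C2, C7. Two new bonds appear on this side: C8-C2 forms and N3-C7 forms. C8-N9 drops to a single bond, C2-C7 is drawn as a double bond, and the two formal charges are gone. No pair of atoms loses its bond entirely. The halogen sits directly on C7, an atom whose bonds change, on both sides: on the alkyne carbon on the left, and on the ring carbon bonded to N3 on the right.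

Structures are not part of the comparison: reactants and products are those of B3LYP-D3(BJ)/def2-SVP, and so are the harmonic frequencies; two reaction energies within 1.0 kcal/mol of each other are too close to call; otherwise the more negative one is named as the lower; neither the level nor the medium changes: each number is a reaction energy at B3LYP-D3(BJ)/def2-SVP in the gas phase; either member's reaction energy is a difference between the separate, relaxed molecules of the two sides: right-hand side less left-hand side; each free energy is that of ideal gases at 1 atm and 298.15 K; both reactions join two molecules into one; the entropy lost with the free motion of two molecules enters only the free energy, with a plus sign. For the reaction energy in electronic energy the calculation returns -66.1 kcal/mol for the chloro member and -65.5 kcal/mol for the bromo member; neither is named as the lower, since 0.6 kcal/mol is too close to call. In free energy the chloro member shows a reaction energy of -49.5 kcal/mol, the bromo member one of -48.4 kcal/mol, so that the chloro member lies 1.1 kcal/mol lower. Subtracting the chloro member's reaction energy from the bromo member's gives the energy of a formal exchange: the bromo member's reaction forwards, the chloro member's backwards. The chloro member's reaction energy shifts by +16.6 kcal/mol between electronic energy and free energy; the bromo member's shifts by +17.1 kcal/mol; the difference between the two changes by 0.5 kcal/mol, from +0.6 kcal/mol to +1.1 kcal/mol. For 79 counted pairs from 92 reactions of the class, the median sizes are 17.6 kcal/mol for the shift of a reaction energy and 0.7 kcal/mol for the change of a difference; in eight pairs out of ten the change stays at 1.1 kcal/mol or less; a lower member can be named in electronic energy in 55 pairs: in free energy the same member is lower in 54, the other in none, and the call is too close in 1; this pair is one of the pairs counted for the class. Given a further pair from this class, take the difference as it stands in electronic energy and use that value in free energy: eight pairs out of ten stay within 1.1 kcal/mol; the lower member stays the lower in 54 of 55 pairs that can be ranked; single reaction energies are shifted at least twice as much, 17.6 kcal/mol against 0.7 kcal/mol in the median; the accuracy of the harmonic treatment is not what these counts test. Carried over unchanged, this pair's difference would be off by 0.5 kcal/mol, within the 1.1 kcal/mol allowed; the call is too close in electronic energy; in free energy the lower reaction energy belongs to the chloro member.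

How often such an estimate holds was counted on some computed cases of the class; for further cases it may hold less often.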